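A: Start with the drawing, `O=C(C(F)(F)F)/[CH:2]=[CH:5]\[CH2:4][O:8][CH:3]=[CH2:1]`. C1 and C3 are a vinyl group on the ether oxygen O8. O8 is bonded to the methylene carbon C4, C4 to C5, and C5 is doubly bonded to C2. C2 carries the trifluoroacetyl group.

B: And the product?

A: `O=C(C(F)(F)F)[C@H:2]([CH2:1][CH:3]=[O:8])[CH:5]=[CH2:4]`. C1-C2 forms and O8-C4 breaks. C3-O8 rises to a double bond, as does C4-C5. C1-C3 drops to a single bond, and so does C5-C2. C2 ends up as a stereocentre that bears the acyl group, a vinyl group and the chain to the aldehyde.

B: Which shape do the reacting atoms take at the saddle point?

A: A ring of six atoms, a boat, with the trifluoroacetyl carbonyl s-cis to the reacting C5-C2 double bond.

B: What would somebody say who had only the structures?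

A: The forecaster reasoned that the two sigma bonds are coupled through one cyclic array, and it expected no intermediate. It thought that the loss of conjugation between the acyl group and the double bond at C2 would cost stabilisation on the climb. It also argued that a boat should lie above a chair, so the barrier guess was set accordingly.

B: And the sequence of the two sigma bonds?

A: The forecaster judged the ether bond to be weak, and it thought that the oxygen lone pair would assist the cleavage. It expected the new carbon-carbon bond to be still long at the saddle point, so the cleavage should run ahead. The saddle point should then stand midway between the two ends.

B: Then follow the path. What are the conventions?

A: For the energies, barriers are counted from the minimum at the reactant end of the path; unless something else is named they are given in electronic energy, in the gas phase, at B3LYP-D3(BJ)/def2-SVP. For the rest, the bond orders are of Wiberg's kind, in the IAO basis and the charges are IAO charges.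

B: Look at the ether bond and at the gap between the two carbon ends on the way up.

A: In the calculation, at 23% of the stretch of the path in which the bonds change the electronic energy at B3LYP-D3(BJ)/def2-SVP in the gas phase is 29.6 kcal/mol above the minimum at the reactant end of the path, with C1-C2 at 2.66 Å (bond order 0.11), O8-C4 at 1.80 Å (0.61).

B: Where along this stretch is the top?

A: The computed path says that the transition state comes at 40% of the stretch of the path in which the bonds change. There, at the transition state, C1-C2 is less advanced than O8-C4.

B: How high is it?

A: The climb comes out as a 33.1 kcal/mol barrier in electronic energy above the minimum at the reactant end of the path at B3LYP-D3(BJ)/def2-SVP in the gas phase. A single-point energy on the same geometry yields a 41.2 kcal/mol barrier in electronic energy above the minimum at the reactant end of the path at ωB97M-V/def2-TZVP//B3LYP-D3(BJ)/def2-SVP in the gas phase.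

B: Against the blind number?

A: The blind forecast of 31.0 kcal/mol for the barrier in electronic energy above the minimum at the reactant end of the path at B3LYP-D3(BJ)/def2-SVP in the gas phase lies 2.1 kcal/mol under the calculated value.

B: Now the far side. What do the same two distances look like there?

A: Beyond the top, at 73% of the stretch of the path in which the bonds change the electronic energy at B3LYP-D3(BJ)/def2-SVP in the gas phase is 22.2 kcal/mol above the minimum at the reactant end of the path, with C1-C2 at 2.05 Å (bond order 0.64), O8-C4 at 2.37 Å (0.07).

B: When does each sigma bond reach its midpoint?

A: O8-C4 is half changed at 31% of the stretch of the path in which the bonds change, and C1-C2 is half changed at 60% of that stretch.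

B: So, on the sequence?

A: The blind forecast that O8-C4 would change before C1-C2 along the path holds: along the path O8-C4 changes before C1-C2.

B: And the place of the saddle point?

A: By the measure of bond change, the forecast that the transition state would be central holds: judged by how far the bond changes have come, the transition state is central.

B: That leaves the number of stages.

A: On that count, the forecast that the path would run in one stage holds: along the path the bonds change in one stage.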